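Both paths start from the same two molecules, `C/[N+:2]([CH2-:9])=[CH:3]/C#N` and `N#C[C:6](C#N)=[CH2:4]`. The first carries a formal negative charge on the methylene carbon C9 and a formal positive charge on N2, which also bears a methyl group and is drawn with a double bond to C3; C3 holds one cyano group. The second molecule is an alkene in which C6 bears two cyano groups and C4 is a plain methylene end. In either path two carbon-carbon bonds form, one at C3 and one at C9, and the product is a five-membered ring made of N2, C3, C9, C4 and C6. In either path the alkene bond, C4-C6, drops to a single bond, and so does N2-C3.

The fork lies in the way the alkene is turned toward its partner. On the substituted carbon at substituted carbon path, `C/[N+:2]([CH2-:9])=[CH:3]/C#N.N#C[C:6](C#N)=[CH2:4]>>C[N:2]1[CH2:9][CH2:4][C:6](C#N)(C#N)[C@H:3]1C#N`, the new bonds are C3-C6 and C9-C4, and the three cyano groups end up on two neighbouring ring carbons in `CN1CCC(C#N)(C#N)[C@H]1C#N`. On the substituted carbon at unsubstituted carbon path, `C/[N+:2]([CH2-:9])=[CH:3]/C#N.N#C[C:6](C#N)=[CH2:4]>>C[N:2]1[CH2:9][C:6](C#N)(C#N)[CH2:4][C@H:3]1C#N`, the new bonds are C3-C4 and C9-C6, and in `C[N:2]1[CH2:9][C:6](C#N)(C#N)[CH2:4][C@H:3]1C#N` the methylene carbon C4 lies between the two cyano-bearing carbons. Three questions are open. How far have the new bonds come at each transition state? How evenly do they develop? How high is each barrier?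

The first question needs a measure of bonding: bond orders are Wiberg bond orders in the IAO basis, at B3LYP-D3(BJ)/def2-SVP. On the substituted carbon at substituted carbon path, C3-C6 stands at 4% of its change in bond order at the transition state of the substituted carbon at substituted carbon path, and C9-C4 stands at 13% of its change in bond order. By this measure, on average the two forming bonds stand at 9% of their change in bond order. The evenness of the bond changes is expressed by a synchronicity of 0.47 at the transition state of the substituted carbon at substituted carbon path.

Turning the alkene round gives the other saddle point, where C3-C4 stands at 22% of its change in bond order at the transition state of the substituted carbon at unsubstituted carbon path, and C9-C6 stands at 8% of its change in bond order. Here too an average can be formed: on average the two forming bonds stand at 15% of their change in bond order. The optimised structure has a synchronicity of 0.54 at the transition state of the substituted carbon at unsubstituted carbon path. As to the position along the reaction coordinate, the transition state is early in both paths.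

For the energies a convention is needed: barriers are counted from the separated molecules; unless something else is named they are given in electronic energy, in the gas phase, at ωB97M-V/def2-TZVP//B3LYP-D3(BJ)/def2-SVP. The two products are isomers, and their energies relative to the common starting molecules can be set side by side: the reaction energy in electronic energy between the separate, relaxed molecules of the two sides at ωB97M-V/def2-TZVP//B3LYP-D3(BJ)/def2-SVP in the gas phase on the substituted carbon at substituted carbon path, -55.6 kcal/mol, is higher than that on the substituted carbon at unsubstituted carbon path, -59.3 kcal/mol. For the barriers, the calculation finds that from the substituted carbon at unsubstituted carbon path to the substituted carbon at substituted carbon path the barrier in electronic energy above the separated molecules at ωB97M-V/def2-TZVP//B3LYP-D3(BJ)/def2-SVP in the gas phase goes up by 3.0 kcal/mol, from -8.7 kcal/mol to -5.7 kcal/mol. Both values are counted from the same zero, the two molecules held apart. The verdict is then stated directly: the substituted carbon at unsubstituted carbon path is favoured over the substituted carbon at substituted carbon path, of the paths computed.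

What sets the two transition states apart? In the extent of bond formation, the mean share of their change in bond order that the two forming bonds have made at the transition state of the substituted carbon at substituted carbon path, 9%, is smaller than that at the transition state of the substituted carbon at unsubstituted carbon path, 15%. In the evenness of the changes, the synchronicity at the transition state of the substituted carbon at unsubstituted carbon path, 0.54, is larger than that at the transition state of the substituted carbon at substituted carbon path, 0.47. The last question is how the two barriers stand at the level of the geometries themselves, where the barrier in electronic energy above the separated molecules at B3LYP-D3(BJ)/def2-SVP in the gas phase on the substituted carbon at substituted carbon path, -10.5 kcal/mol, is higher than that on the substituted carbon at unsubstituted carbon path, -11.9 kcal/mol.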